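`O=C(Sc1nncs1)c1ccc(-c2cc[c:1]([I:4])cc2)o1.[Cu:3]<-1([N:2]2C(CCC2)=O)<-[n]2c(-c3cc(C(C)(C)C)cc[n]13)cc(cc2)C(C)(C)C`

Start with the groups next to the metal, copper Cu3, in this step between a copper complex and an aryl iodide: `O=C(Sc1nncs1)c1ccc(-c2cc[c:1]([I:4])cc2)o1.[Cu:3]<-1([N:2]2C(CCC2)=O)<-[n]2c(-c3cc(C(C)(C)C)cc[n]13)cc(cc2)C(C)(C)C>>[Cu:3]<-1(<-[n]2c(-c3cc(C(C)(C)C)cc[n]13)cc(cc2)C(C)(C)C)([c:1]1ccc(-c2ccc(o2)C(=O)Sc2nncs2)cc1)([N:2]1CCCC1=O)[I:4]`

The drawing shows an oxidative addition of an aryl halide to a neutral copper complex. What sits on Cu3? The ligands on Cu3 at the start include di-tert-butylbipyridine and a deprotonated pyrrolidinone. In the drawing an arrow marks a bond for which the ligand gives both electrons. Both geometries and energies are those of a neural network potential, OrbMol v2. All three points were computed with paired spins, as a singlet. At the start the two molecules lie together as a single complex. At the start the aryl halide lies beside the complex and is not bound to Cu3, so the barrier holds its whole approach. The aryl ring that carries I4 bears a furan at its para position, and that furan bears a thioester joined through sulfur to a thiadiazole ring. What changes? As the drawing has it, Cu3-C1 and Cu3-I4 form while C1-I4 breaks.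

The forecaster saw the drawing, the kind of step, the method and a note on the starting form, and no number. The forecaster took Cu3 for an electron-rich centre, fed by the chelating bipyridine and the strongly donating amidate nitrogen N2, and judged the tert-butyl groups too far off to matter. It read the para furyl thioester as a mild activator of the C1-I4 bond and iodide as the easiest halide to cleave. Even so, it reasoned that the copper centre of the product was costly to reach and that weak contacts in the starting complex added to the climb, which led it to a substantial barrier. It judged that the new bonds to Cu3 would not quite pay for the lost C1-I4 bond, and that the gas phase offered nothing to stabilise a crowded, polarised product, which put the end uphill. The forecaster then reasoned that an uphill step pointed to a late saddle point, with Cu3-C1 already near bonding length and C1-I4 stretched well past its usual value as iodide left with growing negative charge.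

Now the calculation. OrbMol v2 aims to copy ωB97M-V/def2-TZVPD; a small network taught at that level on like steps corrected its electronic energies. Zero-point energy is left out of the electronic energies. The scale is gas-phase electronic energy, from the starting form, save where noted. The climb reaches a saddle point 30.0 kcal/mol above the start in electronic energy. One arrangement and conformer of the partners was followed, and a lower one is not ruled out. The guess for the barrier in electronic energy, 24.0 kcal/mol, turned out 6.0 kcal/mol too low. The step costs 28.0 kcal/mol as the free energy of activation at 298 K and one atmosphere (low modes treated after Grimme). The correction enters the electronic energy only, and the thermal terms are the potential's own.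

What of the end? The step ends 23.9 kcal/mol above its start in electronic energy. On the end minus the start in electronic energy the forecaster offered 8.0 kcal/mol, which is 15.9 kcal/mol too low. In free energy at 298 K the end lies at 20.4 kcal/mol against the start. The product faces a return barrier of 6.1 kcal/mol in electronic energy.

And the bonds? C1-I4 passes from 2.09 Å at the start to 2.44 Å at the transition state and to 3.04 Å at the end. The forecast of 2.45 Å for C1-I4 at the transition state turned out 0.01 Å too long. Cu3-C1 passes from 2.03 Å in the transition state to 1.90 Å at the end. For Cu3-C1 at the saddle point the guess stood at 2.00 Å, 0.03 Å too short. Cu3-I4 moves from 2.53 Å at the transition state to 2.49 Å at the end. Cu3-N2 goes from 1.97 Å at the saddle to 1.89 Å at the end. At the transition state the angle C1-Cu3-I4 is 64°, at the end 87°. The angle N2-Cu3-C1 is 90° at the transition state and 84° at the end. One nitrogen of the chelating ligand is held only loosely by copper once this step has ended.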